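Read as drawn, the step `N#Cc1cccc([C:9](/[CH:5]=[CH:6]\[CH:4]=[CH2:8])=[CH2:2])c1>>N#Cc1cccc([C:9]2=[CH:5][CH:6]=[CH:4][CH2:8][CH2:2]2)c1` carries one substituent on its chain of six carbons: an aryl ring on C9, with a cyano group meta to the point of attachment. The step drawn here, read from left to right, is a 6 pi electrocyclic ring closure. The reactant `[CH2:8]=[CH:4]/[CH:6]=[CH:5]\[C:9](=[CH2:2])c1cccc(C#N)c1` is an open-chain triene with that aryl ring as its branch. C2 and C8 stand at the two ends of the chain, each a methylene end with two hydrogens and no other substituent. C4, C5 and C6 each bear one hydrogen. C9 bears no hydrogen, and its three neighbours are C2, C5 and the ipso carbon of the aryl ring. The cyano group is bonded to no atom of the chain. The three double bonds lie between C2 and C9, between C5 and C6, and between C4 and C8, and single bonds link C9 to C5 and C6 to C4. C9 and C4 are drawn cis across the double bond between C5 and C6. In the step, C8-C2 forms between the two methylene ends. C9-C2 drops to a single bond, C6-C5 drops to a single bond, and C8-C4 drops to a single bond. C5-C9 rises to a double bond, and C4-C6 rises to a double bond. The product `N#Cc1cccc([C:9]2=[CH:5][CH:6]=[CH:4][CH2:8][CH2:2]2)c1` is a cyclohexadiene, a six-membered carbon ring with two ring double bonds, in which C2 and C8 are neighbouring methylene groups and C9 is a ring carbon bearing the aryl ring. The aryl ring and its cyano group are drawn alike on both sides.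

Geometries from B3LYP-D3(BJ)/def2-SVP; on them electronic energies in the gas phase, barriers from the reactant at its lowest located minimum. This step's barrier reads 23.9 kcal/mol at B3LYP-D3(BJ)/def2-SVP and 26.8 kcal/mol at ωB97M-V/def2-TZVP, a move by +2.9 kcal/mol. For that change the class's median is +1.8 kcal/mol over 171 steps computed alike; eight of ten lie between +1.0 kcal/mol and +3.1 kcal/mol; this step lies inside that span. The barrier at B3LYP-D3(BJ)/def2-SVP with the class's median added came within 1.3 kcal/mol of the barrier at ωB97M-V/def2-TZVP in eight of ten or more of these steps: allow for as much on a next step of the class. This step's own sum, 25.7 kcal/mol, misses its barrier at ωB97M-V/def2-TZVP by 1.1 kcal/mol: within the allowance.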